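`CCC[B:8](CCC)[CH2:1][C:2](C)=[O:6]`

Two propyl groups sit on boron B8 and a methyl group sits on the carbonyl carbon C2 in the step as drawn: `CCC[B:8](CCC)[CH2:1][C:2](C)=[O:6]>>CCC[B:8](CCC)[O:6][C:2](C)=[CH2:1]`. As drawn, from left to right, this step is a 1,3-shift of boron from carbon to oxygen in an alpha-boryl ketone.

On the left stands `CCC[B:8](CCC)[CH2:1][C:2](C)=[O:6]`, a methyl ketone whose other alpha carbon, C1, is a methylene group carrying the boron. Working outward from the reacting atoms, B8 has three carbon neighbours: the end carbons of the two unbranched propyl chains, and C1. It has no oxygen on it at this stage. C1 sits between B8 and C2 and carries two hydrogens. C2 has three neighbours: C1, the methyl carbon and O6. O6 is a plain carbonyl oxygen, bonded to C2 alone. Nothing in the drawing carries a formal charge, and neither side contains a ring.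

Four atoms do the work, linked as a chain in the reactant: boron to C1, C1 to C2, C2 to O6. The B8-O6 bond forms and the B8-C1 bond breaks. C1-C2 rises to a double bond, and C2-O6 drops to a single bond. No hydrogen changes place, the methyl group stays on C2, and both propyl groups stay on boron, which makes reactant and product isomers.

On the right stands `[CH2:1]=[C:2](C)[O:6][B:8](CCC)CCC`. New in it are the boron-oxygen bond and the carbon-carbon double bond: B8 now bears O6 and the two propyl groups, O6 links boron to C2, and C1 is a terminal methylene.

Counted from the reactant at its lowest located minimum: electronic energies, gas phase, geometries from B3LYP-D3(BJ)/def2-SVP throughout. 8.3 kcal/mol at M06-2X/def2-TZVP, 8.2 kcal/mol at ωB97M-V/def2-TZVP: this step's barrier moves by -0.1 kcal/mol between the two. Of its class 41 steps are computed alike: for them that move has a median of +0.5 kcal/mol, and eight of ten lie between +0.1 kcal/mol and +1.0 kcal/mol: this step lies under the lower end of that span. The class's median move, +0.5 kcal/mol, is small: what counts on a next step of this class computed alike is the allowance: the barrier at M06-2X/def2-TZVP with the median added came within 0.5 kcal/mol of the barrier at ωB97M-V/def2-TZVP in eight of ten or more of these steps. On this step itself 8.3 kcal/mol with the median added gives 8.8 kcal/mol, 0.6 kcal/mol from the 8.2 kcal/mol at ωB97M-V/def2-TZVP: outside that allowance; without the median added the miss is 0.1 kcal/mol; this step is itself among the 41 steps counted.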